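Notes on one step: `CC[N-:4]/[N+:3](C)=[N:7]/C.C[C:9]#[C:6]Br>>CC[N:4]1[N:3](C)[N:7](C)[C:9](C)=[C:6]1Br`. Start with what hangs on the reacting atoms. N4 carries an ethyl group and the formal minus charge. N3, in the middle of the nitrogen chain, carries a methyl group and the formal plus charge, and N7 at the far end carries a methyl group too. On the other molecule, C6 carries the bromine and C9 carries a methyl group, with a triple bond between the two carbons.

The step drawn here, read from left to right, is a 1,3-dipolar cycloaddition of an azimine to an alkyne.

Partner A is `CC[N-:4]/[N+:3](C)=[N:7]/C`, which bears N3, N4 and N7, and partner B is `C[C:9]#[C:6]Br`, which bears C6 and C9.

Two bonds have to form: N7-C9 and N4-C6. The product ring holds five atoms: N3, N4, C6, C9 and N7. C9-C6 is drawn triple on the left and double on the right, and N7-N3 is drawn double on the left and single on the right.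

From the structures, one would expect the bromine to leave C6 the more electrophilic carbon. The methyl group on C9 should make that end the less electrophilic one. The forecaster reasoned that the strongest interaction would run from anionic N4 to C6. It expected N4-C6 to be clearly shorter and further along than N7-C9 at the transition state, with N7-C9 still long. For the barrier, the forecaster reasoned that a small frontier gap would keep the electronic barrier down. It reasoned that bringing two molecules together would add a free-energy cost on top.

Now the saddle point. The optimised structure has lengths of 2.24 Å for N7-C9 and 2.16 Å for N4-C6 at the transition state. The forecast of 2.05 Å for N4-C6 is 0.11 Å shorter than the calculated value and counts as a hit. As for the other forming bond, the forecast of 2.45 Å for N7-C9 is 0.21 Å longer than the calculated value. At the other end of the path, the calculation has N4-C6 at 1.44 Å at the product end of the path and N7-C9 at 1.41 Å.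

One convention comes in here: by bond order is meant the Wiberg bond order in the IAO basis, by charge the IAO charge, at B3LYP-D3(BJ)/def2-SVP. How far has each forming bond come? The saddle point carries a bond order of 0.30 for N7-C9 at the transition state and a bond order of 0.32 for N4-C6. N7-C9 has made 28% of its change in bond order, and N4-C6 has made 32% of its change in bond order. The blind forecast that N4-C6 would be further along than N7-C9 at the transition state does not hold: at the transition state, N4-C6 and N7-C9 are about equally far along. Next, the bonds already present in the two molecules: the same structure has a bond order of 2.42 for C9-C6 at the transition state, a bond order of 1.30 for N7-N3 and a bond order of 1.32 for N4-N3. The two forming bonds have made 30% of their change in bond order on average, and the saddle point is early. Across the saddle the structure has a single imaginary frequency of 367i cm-1, and of the stretching of the two forming bonds in the imaginary mode, N4-C6 makes up 57%. Which partner gives electrons? Partner A has given up 0.11 e of charge at the transition state, and partner B has taken up 0.11 e of charge at the transition state.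

Energies next, with one convention to fix: energies are given in free energy (low modes after Grimme, 1 M) at ωB97M-V/def2-TZVP//B3LYP-D3(BJ)/def2-SVP in the gas phase, unless something else is named, and a barrier is counted from the separated molecules. What does it cost to bend each partner into shape? The 15.6 kcal/mol of electronic energy to distort partner A, the 14.0 kcal/mol of electronic energy to distort partner B and the electronic interaction energy of -16.0 kcal/mol between them add up to the barrier of 13.6 kcal/mol in electronic energy above the separated molecules at B3LYP-D3(BJ)/def2-SVP in the gas phase.

How high is the step itself? The climb comes out as a barrier of 30.1 kcal/mol in free energy (low modes after Grimme, 1 M) above the separated molecules at ωB97M-V/def2-TZVP//B3LYP-D3(BJ)/def2-SVP in the gas phase. The blind forecast of 24.0 kcal/mol for the barrier in free energy (low modes after Grimme, 1 M) above the separated molecules at ωB97M-V/def2-TZVP//B3LYP-D3(BJ)/def2-SVP in the gas phase lies 6.1 kcal/mol under the calculated value.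

Where does the step end? The far side of the path comes with a reaction energy of -44.6 kcal/mol in free energy (low modes after Grimme, 1 M) between the separate, relaxed molecules of the two sides at ωB97M-V/def2-TZVP//B3LYP-D3(BJ)/def2-SVP in the gas phase.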